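What has to change between `[CH:9]#[N+:3][O-:4]` and `C[C:1](C)=[CH:5]c1ccccc1` for `C[C:1]1(C)[O:4][N:3]=[CH:9][C@@H:5]1c1ccccc1` to come out? Two new bonds are needed: C9-C5 forms, and O4-C1 forms. Along with them, C9-N3 drops to a double bond and C5-C1 drops to a single bond. At the saddle point the reacting atoms C9, N3, O4, C1 and C5 form a ring of five atoms. C1 carries two methyl groups and C5 carries the phenyl ring, and both keep them in the product.

So much can be read from the drawn structures. What they leave open is the height of the saddle point, and a sceptic asks at once: a height counted from where, in which kind of energy, and by which method? The convention comes before any number: unless something else is named, an energy here is an electronic energy at B3LYP-D3(BJ)/def2-SVP in the gas phase, and a barrier is counted from the separated molecules. The saddle point and the minima on both sides were optimised at that level, and every other level is a single point on those geometries.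

How high, then, is the barrier at the geometry's own level, and what do the two other levels make of the same structures? In the calculation, on the geometries optimised at B3LYP-D3(BJ)/def2-SVP, the saddle point's and those of the minima on both sides, the barrier in electronic energy above the separated molecules in the gas phase comes to 10.3 kcal/mol at B3LYP-D3(BJ)/def2-SVP, 12.7 kcal/mol at PBE0-D3(BJ)/def2-TZVP and 16.8 kcal/mol at ωB97X-D/def2-TZVP.

A barrier says nothing yet about where the step ends. What is the energy of the product against the two starting molecules? The geometry's own level gives a reaction energy in electronic energy between the separate, relaxed molecules of the two sides at B3LYP-D3(BJ)/def2-SVP in the gas phase that comes to -43.5 kcal/mol. The second level yields a reaction energy in electronic energy between the separate, relaxed molecules of the two sides at PBE0-D3(BJ)/def2-TZVP//B3LYP-D3(BJ)/def2-SVP in the gas phase that comes to -47.5 kcal/mol. From the third level comes a reaction energy in electronic energy between the separate, relaxed molecules of the two sides at ωB97X-D/def2-TZVP//B3LYP-D3(BJ)/def2-SVP in the gas phase that comes to -46.2 kcal/mol.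

What remains to be known is how each single-point barrier stands against that of the geometry's own level. For the second level, in electronic energy in the gas phase, the change from B3LYP-D3(BJ)/def2-SVP to PBE0-D3(BJ)/def2-TZVP//B3LYP-D3(BJ)/def2-SVP raises the barrier, counted from the separated molecules, by 2.4 kcal/mol. For the third level, in electronic energy in the gas phase, the change from B3LYP-D3(BJ)/def2-SVP to ωB97X-D/def2-TZVP//B3LYP-D3(BJ)/def2-SVP raises the barrier, counted from the separated molecules, by 6.5 kcal/mol.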